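`O=[C:2]1[O:9][CH:3](O)[CH2:4]1`

The bonds that have to be dealt with here are C4-C2 and C3-O9, in the reaction `O=[C:2]1[O:9][CH:3](O)[CH2:4]1>>O[CH:3]=[CH2:4].O=[C:2]=[O:9]`. The steps of one class all share one pattern of changing bonds between the same elements; in this step a carbon-carbon bond breaks, a carbon-oxygen bond breaks, a carbon-carbon single bond becomes a double bond and a carbon-oxygen single bond becomes a double bond; the members are steps that start from one molecule, taken from two public data sets and computed anew. The class takes in which changing bonds share an atom and leaves out all else in a structure; in size the members go up to 9 non-hydrogen atoms.

The starting material, `O=[C:2]1[CH2:4][CH:3](O)[O:9]1`, is a beta-lactone: a ring of four atoms, made up of C2, O9, C3 and C4, closed by an ester linkage between C2 and O9. C2 is the carbonyl carbon of that ester; it carries a doubly bonded oxygen outside the ring and has C4 as its carbon neighbour. O9 is the ring oxygen, joined to C2 and C3. C3 carries a hydroxyl group and one hydrogen, and with O9 that puts two oxygens on this carbon. C4 is a methylene group between C2 and C3. The step starts from one molecule and ends in two. C4-C2 breaks and C3-O9 breaks; these two bonds share no atom and lie on opposite sides of the ring. C3-C4 rises to a double bond and C2-O9 rises to a double bond. At the saddle point the reacting atoms form a ring of four atoms. What is new in the products is this pair of double bonds: `[CH2:4]=[CH:3]O` is vinyl alcohol, with its hydroxyl group on the doubly bonded C3, and `O=[C:2]=[O:9]` is carbon dioxide, with C2 double bonded to both oxygens.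

The two barriers are taken from the minimum at the reactant end of the path; one level serves throughout, B3LYP-D3(BJ)/def2-SVP, for geometries and harmonic frequencies too; free energies are for an ideal gas at 1 atm, 298.15 K; in this class one molecule passes through the saddle point. A free energy of activation holds more than the electronic barrier: the changes in zero-point energy and thermal enthalpy, and the entropy change times minus the temperature. In electronic energy the barrier is 28.3 kcal/mol, in free energy 25.6 kcal/mol: this step's correction comes to -2.7 kcal/mol. By itself the entropy term is -0.9 kcal/mol: on one molecule's way to the saddle point, translation and nearly all rotation stay as they were. Four in five of 90 counted steps of the class show a correction from -4.6 kcal/mol to -2.7 kcal/mol, median -3.5 kcal/mol; this step's correction lies at the upper end of that range. An estimate for a further step of the class: its electronic barrier with 3.5 kcal/mol taken off, give or take 1.1 kcal/mol; at least four counted steps in five bear that out. What the median correction gives here, 24.8 kcal/mol, misses the computed 25.6 kcal/mol by 0.8 kcal/mol: inside the margin.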